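`CC[C:7]#[C:6][CH2:2][O:1][S@@:4](=O)CC`

An ethyl group stands on C7 and another on S4 in the reaction as drawn: `CC[C:7]#[C:6][CH2:2][O:1][S@@:4](=O)CC>>CC[C:7](=[C:6]=[CH2:2])[S@:4](=O)(CC)=[O:1]`. The step drawn here, read from left to right, is a [2,3] rearrangement of a propargyl sulfinate to an allenyl sulfone. The reactant is an open-chain ester of a sulfinic acid. Its carbon chain holds the triple bond C7-C6, with the ethyl group on C7 and the methylene carbon C2 on C6. C2 is singly bonded to O1, and O1 is singly bonded to S4, which links the carbon chain to the sulfur through oxygen. Beside O1 and its ethyl group, S4 bears one doubly bonded oxygen atom without a label, and S4 is drawn as a stereocentre. The product is an open-chain allene whose three allene carbons are C7, C6 and C2. C2 is now a terminal methylene group, C6 carries no substituent, and C7 bears the ethyl group and the sulfur atom. S4 in the product is bonded to four groups: C7, its ethyl group and two doubly bonded oxygen atoms. The new bond is C7-S4, and the bond that is gone is C2-O1. C6-C2 rises to a double bond, O1-S4 rises to a double bond, and C7-C6 drops from a triple to a double bond. The two levels differ in how the energy is computed, not in the structures: the geometries are those of B3LYP-D3(BJ)/def2-SVP; by reaction energy is meant the difference between the reactant and the product, each at its lowest located minimum; all energies are electronic energies in the gas phase. For this step the calculation gives a reaction energy of 0.2 kcal/mol at B3LYP-D3(BJ)/def2-SVP and of -12.9 kcal/mol at B3LYP-D3(BJ)/def2-TZVP: the reaction energy shifts by -13.1 kcal/mol; the two levels give the reaction energy opposite signs. Over 78 counted steps of this class, the same change of level shifts the reaction energy by -14.3 kcal/mol in the median, by -15.3 kcal/mol to -13.1 kcal/mol in eight of ten; this step, one of those counted, lies at the upper end of that span. Given a further step of the class, the reaction energy at B3LYP-D3(BJ)/def2-TZVP is estimated as the one at B3LYP-D3(BJ)/def2-SVP less 14.3 kcal/mol, allowing 1.2 kcal/mol (how far that span reaches from its median); that margin is on the change of level alone. Applied to this step, the rule turns 0.2 kcal/mol into -14.1 kcal/mol (less 14.3 kcal/mol), where B3LYP-D3(BJ)/def2-TZVP gives -12.9 kcal/mol, a gap of 1.2 kcal/mol, inside the margin.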